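`O=[C:1]=[C:6](Cl)Cl.CCC[C:5]#[C:4]CC`

How high is the barrier of this step, when one saddle point seems to come with several numbers?

Start with the reacting atoms. C1 carries the oxygen and is double-bonded to C6, and C6 bears two chlorine atoms. In the other molecule, C4 and C5 share a triple bond, with an ethyl group on C4 and a propyl group on C5. The whole step is `O=[C:1]=[C:6](Cl)Cl.CCC[C:5]#[C:4]CC>>CCC[C:5]1=[C:4](CC)[C:1](=O)[C:6]1(Cl)Cl`. The bonds C6-C5 and C1-C4 form. C6-C1 drops to a single bond, and C4-C5 drops from a triple to a double bond. The product contains a four-membered ring of carbon atoms. The step drawn here, read from left to right, is a [2+2] cycloaddition of a ketene with an alkyne to a cyclobutenone.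

So how high is the saddle point between these two ends, how does its height change with the kind of energy, and where does the count begin? We need one footing before any energy: the level is ωB97M-V/def2-TZVP//B3LYP-D3(BJ)/def2-SVP in the gas phase, the energies are given in electronic energy and a barrier is counted from the separated molecules, unless something else is named. On that footing the step has a barrier of 8.8 kcal/mol above the separated molecules, in electronic energy at ωB97M-V/def2-TZVP//B3LYP-D3(BJ)/def2-SVP in the gas phase. The next kind of energy gives the step a barrier of 9.2 kcal/mol above the separated molecules, in electronic energy with zero-point energy at ωB97M-V/def2-TZVP//B3LYP-D3(BJ)/def2-SVP in the gas phase. After that comes a barrier of 8.9 kcal/mol above the separated molecules, in enthalpy at ωB97M-V/def2-TZVP//B3LYP-D3(BJ)/def2-SVP in the gas phase. Then comes a barrier of 22.4 kcal/mol above the separated molecules, in free energy (harmonic, 1 atm) at ωB97M-V/def2-TZVP//B3LYP-D3(BJ)/def2-SVP in the gas phase. Handling the low modes differently gives a barrier of 23.1 kcal/mol above the separated molecules, in free energy (low modes after Grimme, 1 atm) at ωB97M-V/def2-TZVP//B3LYP-D3(BJ)/def2-SVP in the gas phase.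

A standard state is the agreed pressure or concentration of each species to which a free energy refers. With the molar choice, the step has a barrier of 21.2 kcal/mol above the separated molecules, in free energy (low modes after Grimme, 1 M) at ωB97M-V/def2-TZVP//B3LYP-D3(BJ)/def2-SVP in the gas phase. Its harmonic counterpart is a barrier of 20.5 kcal/mol above the separated molecules, in free energy (harmonic, 1 M) at ωB97M-V/def2-TZVP//B3LYP-D3(BJ)/def2-SVP in the gas phase.

Every count so far began at the separated molecules. Where else can the count begin? The step also has a barrier of 14.0 kcal/mol above the complex of the two partners, in electronic energy at ωB97M-V/def2-TZVP//B3LYP-D3(BJ)/def2-SVP in the gas phase. The same saddle point also carries a barrier of 14.9 kcal/mol above the complex of the two partners, in free energy (low modes after Grimme, 1 atm) at ωB97M-V/def2-TZVP//B3LYP-D3(BJ)/def2-SVP in the gas phase.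

How far apart do the two zeros lie on the geometry level? Counted from the complex of the two partners the barrier in electronic energy at B3LYP-D3(BJ)/def2-SVP in the gas phase is 8.1 kcal/mol higher than counted from the separated molecules. One caution: in a basis of this size each partner borrows the other's basis functions once the two are close, which lowers the complex and the transition state by a few kcal/mol against the separated molecules (basis-set superposition).

Where does the step lead? The path has a reaction energy of -53.6 kcal/mol between the minima at the two ends of the path, in electronic energy at B3LYP-D3(BJ)/def2-SVP in the gas phase. The step shows a reaction energy of -53.2 kcal/mol between the minima at the two ends of the path, in electronic energy at ωB97M-V/def2-TZVP//B3LYP-D3(BJ)/def2-SVP in the gas phase.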